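`[CH2:7]=[N+:4]=[N-:6].CS(=O)(=O)/[CH:8]=[CH:3]/C`

C3-C8 drops to a single bond and C7-N4 drops to a single bond, and two new bonds form between the two molecules. The starting materials are `[CH2:7]=[N+:4]=[N-:6]` and `CS(=O)(=O)/[CH:8]=[CH:3]/C`. On the diazo side, C7 is the carbon end, N4 the middle nitrogen and N6 the terminal nitrogen. On the alkene side, C8 carries the methylsulfonyl group and C3 carries the methyl group. C7 has to bond to one alkene carbon and N6 to the other, and there are two ways to pair them.

On the methylsulfonyl-bearing carbon at nitrogen path, C7-C3 forms and N6-C8 forms, and the product is `C[C@@H:3]1[CH2:7][N:4]=[N:6][C@H:8]1S(C)(=O)=O`. On the methylsulfonyl-bearing carbon at carbon path, C7-C8 forms and N6-C3 forms, and the product is `C[C@@H:3]1[N:6]=[N:4][CH2:7][C@H:8]1S(C)(=O)=O`. In each product C3, C8, C7, N4 and N6 make up a ring of five atoms. In one product the carbon with the methylsulfonyl group is bonded to N6, in the other to C7.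

A chemist planning this addition has a few things to ask. Which pairing has the smaller barrier, and by how much? Do the two new bonds come on evenly on each path? How is charge shared between C3 and C8 at each transition state? Which product lies lower in energy?

Start at the saddle points, the structures in which five reacting atoms form a ring. For the bonds and atoms there, the bond orders are of Wiberg's kind, in the IAO basis and the charges are IAO charges, at B3LYP-D3(BJ)/def2-SVP. On the broad shape of the two saddle points, the transition state is early in both paths. As for the overall progress of the ring closure, the two paths are about the same in the mean share of their change in bond order that the two forming bonds have made, the charge on C7 and the charge on N6, all at the transition state.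

Now to the barriers. Energies are given in electronic energy at ωB97M-V/def2-TZVP//B3LYP-D3(BJ)/def2-SVP in the gas phase, unless something else is named, and a barrier is counted from the separated molecules. With both paths in hand, from the methylsulfonyl-bearing carbon at carbon path to the methylsulfonyl-bearing carbon at nitrogen path the barrier in electronic energy above the separated molecules at ωB97M-V/def2-TZVP//B3LYP-D3(BJ)/def2-SVP in the gas phase goes up by 2.0 kcal/mol, from 10.6 kcal/mol to 12.6 kcal/mol. Between these two, the methylsulfonyl-bearing carbon at carbon path is favoured over the methylsulfonyl-bearing carbon at nitrogen path, of the paths computed.

Next come the differences between the two saddle points, one question at a time. On each path, one new bond joins carbon to carbon and the other joins nitrogen to carbon. How evenly are these two being made? The synchronicity at the transition state of the methylsulfonyl-bearing carbon at carbon path, 0.97, is larger than that at the transition state of the methylsulfonyl-bearing carbon at nitrogen path, 0.77. Looking closer at the methylsulfonyl-bearing carbon at carbon path, C7-C8 and N6-C3 are about equally far along at the transition state of the methylsulfonyl-bearing carbon at carbon path.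

Now the alkene carbons, with the methylsulfonyl group on C8 and the methyl group on C3. One optimised structure carries -0.45 e on C8 at the transition state of the methylsulfonyl-bearing carbon at nitrogen path and -0.10 e on C3. The other carries -0.40 e on C8 at the transition state of the methylsulfonyl-bearing carbon at carbon path and -0.13 e on C3.

Then the two products, each with its ring closed. The reaction energy in electronic energy between the separate, relaxed molecules of the two sides at ωB97M-V/def2-TZVP//B3LYP-D3(BJ)/def2-SVP in the gas phase on the methylsulfonyl-bearing carbon at nitrogen path, -39.1 kcal/mol, is higher than that on the methylsulfonyl-bearing carbon at carbon path, -40.3 kcal/mol.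

How far does the gap between the barriers hang on the method used? The barrier in electronic energy above the separated molecules at B3LYP-D3(BJ)/def2-SVP in the gas phase on the methylsulfonyl-bearing carbon at carbon path, 5.1 kcal/mol, is lower than that on the methylsulfonyl-bearing carbon at nitrogen path, 8.1 kcal/mol.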